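`[Cl:4][C:7][Cl:1].Br[C:9]#[CH:3]`

Two bonds have to be made, C7-C3 and C7-C9, and none has to be broken outright. C7 in `[Cl:4][C:7][Cl:1]` carries Cl4 and Cl1 and has two bonds in all. In `[CH:3]#[C:9]Br`, C9 carries the bromine, C3 carries the hydrogen, and the two are joined by a triple bond; in `[Cl:4][C:7]1([Cl:1])[CH:3]=[C:9]1Br`, C3-C9 is a double bond, and C7, C3 and C9 make up a three-membered ring. The step drawn here, read from left to right, is an addition of a singlet carbene to an alkyne (a cyclopropene forms).

The saddle point between these structures and the minima on both sides were optimised at B3LYP-D3(BJ)/def2-SVP, and every other level below is a single point on those geometries. Two questions stand open. How high is the saddle point at that level, counted from each of two starting points? And what number do the other levels give for the same saddle point?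

Start with the height. Unless something else is named, an energy here is an electronic energy at B3LYP-D3(BJ)/def2-SVP in the gas phase, and a barrier is counted from the separated molecules. The saddle point of this step has a barrier in electronic energy above the separated molecules at B3LYP-D3(BJ)/def2-SVP in the gas phase that comes to 1.8 kcal/mol.

And from the complex of the two partners, how high is it? That climb comes out as a barrier in electronic energy above the complex of the two partners at B3LYP-D3(BJ)/def2-SVP in the gas phase that comes to 5.6 kcal/mol. Counted from the complex of the two partners the barrier in electronic energy at B3LYP-D3(BJ)/def2-SVP in the gas phase is 3.8 kcal/mol higher than counted from the separated molecules. Keep basis-set superposition in mind: with a double-zeta basis, partners that sit close use each other's basis functions, so the complex and the saddle point both come out a few kcal/mol too low relative to the separated molecules.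

Now to the other levels. Two remain, each a single point on the structures just described. What does the saddle point come to at the first of them? That single point yields a barrier in electronic energy above the separated molecules at PBE0-D3(BJ)/def2-TZVP//B3LYP-D3(BJ)/def2-SVP in the gas phase that comes to 2.5 kcal/mol. And at the other? The second single point brings a barrier in electronic energy above the separated molecules at ωB97X-D/def2-SVP//B3LYP-D3(BJ)/def2-SVP in the gas phase that comes to 6.1 kcal/mol.

The barrier is one number for the step; the other is the energy between its two ends. What lies between the relaxed molecules on the left and those on the right, level by level? The sequence opens with a reaction energy in electronic energy between the separate, relaxed molecules of the two sides at B3LYP-D3(BJ)/def2-SVP in the gas phase that comes to -73.9 kcal/mol. Next comes a reaction energy in electronic energy between the separate, relaxed molecules of the two sides at PBE0-D3(BJ)/def2-TZVP//B3LYP-D3(BJ)/def2-SVP in the gas phase that comes to -76.8 kcal/mol. The third entry is a reaction energy in electronic energy between the separate, relaxed molecules of the two sides at ωB97X-D/def2-SVP//B3LYP-D3(BJ)/def2-SVP in the gas phase that comes to -76.8 kcal/mol.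

One question remains for the barrier: by how much does each single-point level stand apart from the geometry's own level? Keep the same order of levels. Set against B3LYP-D3(BJ)/def2-SVP, PBE0-D3(BJ)/def2-TZVP//B3LYP-D3(BJ)/def2-SVP moves the barrier, counted from the separated molecules, by 0.7 kcal/mol, which counts as about the same, both in electronic energy in the gas phase. For the remaining level, set against B3LYP-D3(BJ)/def2-SVP, ωB97X-D/def2-SVP//B3LYP-D3(BJ)/def2-SVP raises the barrier, counted from the separated molecules, by 4.3 kcal/mol, both in electronic energy in the gas phase. Outside that comparison, ωB97M-V/def2-TZVP, which benchmarks usually find more accurate, gives this step a barrier of 6.7 kcal/mol above the separated molecules and a reaction energy of -68.9 kcal/mol on the same geometries.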